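On seeing `Cc1ccc([N:1]=[N+:3]=[N-:7])cc1.CO[C:2](C)=[CH2:6]>>CO[C@@:2]1(C)[N:1](c2ccc(C)cc2)[N:3]=[N:7][CH2:6]1`, the forecaster thought straight away of the methoxy group on C2. As drawn, from left to right, this step is a 1,3-dipolar cycloaddition of an azide to an alkene. Partner A is `Cc1ccc([N:1]=[N+:3]=[N-:7])cc1`, which bears N1, N3 and N7, and partner B is `[CH2:6]=[C:2](C)OC`, which bears C2 and C6.

The drawing can be read plainly. N1 carries the tolyl ring, N3 sits in the middle of a chain of three nitrogens with a formal plus charge, and N7 stands at the open end with a formal minus charge. C2 carries the methoxy group and a methyl group, and C6 is the methylene end of the double bond. In the product, C2, N1, N3, N7 and C6 make up a five-membered ring, closed by the new bonds N1-C2 and N7-C6, and C2-C6 drops to a single bond, as does N1-N3.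

The forecaster reasoned that the methoxy group would push electron density onto C6. It reasoned that C6 should be the nucleophilic end of partner B, and that C2 should be the carbon able to bear positive charge with help from the oxygen lone pair. The forecaster judged N7 to be the electrophilic end of partner A, and it judged N1 to be the more nucleophilic end. The forecaster expected partner B to donate into partner A, so N7-C6 should form well ahead of N1-C2. The forecaster thought the methyl group on C2 would add some resistance near N1. The forecaster judged the tolyl group a mild donor that would change this account very little. It reasoned that N7-C6 would be the shorter of the two forming bonds at the saddle point, and that N1-C2 would stay long. The forecaster pictured an early transition state, with one bond moderately advanced and the other only beginning. The forecaster argued that the free energy barrier would stand well above the electronic one, because two molecules would lose translational and rotational entropy on coming together.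

Now to the calculation, and to the shape of the path. The path runs in one stage, through a saddle point with a single imaginary frequency of 338i cm-1.

Take the bond to the methylene end of partner B. The optimised structure has N7-C6 measuring 2.05 Å at the transition state. The forecast of 2.05 Å for N7-C6 came out exactly right, which counts as a hit.

Next comes the bond at the nitrogen that carries the tolyl ring. The same structure has N1-C2 measuring 2.30 Å. The forecast of 2.45 Å for N1-C2 came out 0.15 Å too long, which counts as a hit. Ring closure ends with N1-C2 measuring 1.47 Å at the product end of the path and N7-C6 measuring 1.47 Å.

Distances alone leave open how much bonding has taken place at the saddle point. By bond order is meant the Wiberg bond order in the IAO basis, by charge the IAO charge, at B3LYP-D3(BJ)/def2-SVP. The two new links stand at an N7-C6 bond order of 0.44 at the transition state and an N1-C2 bond order of 0.22. Inside the partners, the computed structure has an N1-N3 bond order of 1.38, an N3-N7 bond order of 2.02 and a C2-C6 bond order of 1.43. N7-C6 has made 43% of its change in bond order, and N1-C2 has made 24% of its change in bond order. On average the two forming bonds stand at 34% of their change in bond order. The blind forecast that the transition state would be early holds: this is an early transition state. Along the path N7-C6 changes before N1-C2. The motion across the saddle point tells the same kind of thing in its own terms: N7-C6 makes up 74% of the stretching of the two forming bonds in the imaginary mode, and N1-C2 makes up 26% of the stretching of the two forming bonds in the imaginary mode.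

That leaves the energy, both of the whole step and of the climb to the saddle point. The setting, unless another is named: free energy (low modes after Grimme, 1 atm), PBE0-D3(BJ)/def2-TZVP//B3LYP-D3(BJ)/def2-SVP, the gas phase, with a barrier measured from the separated molecules. For the step from end to end, the calculation has a reaction energy of -9.8 kcal/mol at PBE0-D3(BJ)/def2-TZVP//B3LYP-D3(BJ)/def2-SVP in the gas phase, in free energy (low modes after Grimme, 1 atm), between the separate, relaxed molecules of the two sides.

The climb can be split into two parts: the work of bending each partner into its saddle-point shape, and the energy the bent partners then get back from each other. The 25.3 kcal/mol of electronic energy to distort partner A, the 8.8 kcal/mol of electronic energy to distort partner B and the electronic interaction energy of -21.3 kcal/mol between them add up to the barrier of 12.8 kcal/mol in electronic energy above the separated molecules at B3LYP-D3(BJ)/def2-SVP in the gas phase.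

Next comes the free energy of the climb, across the functionals tried. On the geometries optimised at B3LYP-D3(BJ)/def2-SVP, the saddle point's and those of the minima on both sides, the barrier in free energy (low modes after Grimme, 1 atm) above the separated molecules in the gas phase comes to 27.0 kcal/mol at B3LYP-D3(BJ)/def2-SVP, 31.0 kcal/mol at M06-2X/6-31G(d), 37.2 kcal/mol at M06-2X/def2-TZVP, 34.4 kcal/mol at ωB97M-V/def2-TZVP and 31.1 kcal/mol at PBE0-D3(BJ)/def2-TZVP. The blind forecast of 26.0 kcal/mol for the barrier in free energy (low modes after Grimme, 1 atm) above the separated molecules at PBE0-D3(BJ)/def2-TZVP//B3LYP-D3(BJ)/def2-SVP in the gas phase came out 5.1 kcal/mol too low.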